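Start with me at the reactant end of the path, with the two partners as they are drawn and the reacting atoms labelled: `C[S:1](C)=O.C1CCC([C:9](=[O:2])[O:6][OH:7])C1>>C[S:1](C)(=O)=[O:7].C1CCC([C:9]([OH:2])=[O:6])C1`. As drawn, from left to right, this step is an oxidation of a sulfoxide to a sulfone by a peracid.

Take the left-hand side one molecule at a time. You have `C[S:1](C)=O`, in which S1 carries two methyl groups and one oxygen. Beside it you have `C1CCC([C:9](=[O:2])[O:6][OH:7])C1`, whose five-membered carbon ring bears C9. C9 holds O2 by a double bond and O6 by a single bond, O6 is joined to O7, and O7 carries H7.

Now read the right-hand side. In `C[S:1](C)(=O)=[O:7]`, S1 carries two oxygens, and the new one is O7. In `C1CCC([C:9]([OH:2])=[O:6])C1`, the former H7 sits on O2, and O7 is gone from the chain. The ring and the two methyl groups appear unchanged on both sides.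

Write the list down with me: S1-O7 forms, H7-O2 forms, O7-H7 breaks and O7-O6 breaks. That makes two bonds formed and two broken. C9 holds two oxygens on either side, yet their roles swap: C9-O2 drops to a single bond, and O6-C9 rises to a double bond. Those are the changes to follow as we walk along the path and ask our questions.

For the numbers to come, unless something else is named, an energy here is an electronic energy at B3LYP-D3(BJ)/def2-SVP in the gas phase, and a barrier is counted from the complex of the two partners. Likewise, the charges are IAO charges and the bond orders are of Wiberg's kind, in the IAO basis.

Look at S1-O7 and O7-O6 at this next point. At 25% of the stretch of the path in which the bonds change the electronic energy at B3LYP-D3(BJ)/def2-SVP in the gas phase is 12.2 kcal/mol above the complex of the two partners, with S1-O7 at 2.24 Å (bond order 0.21), H7-O2 at 1.69 Å (0.12), O7-H7 at 1.00 Å (0.73), O7-O6 at 1.66 Å (0.69).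

Where does the transition state lie? The transition state comes at 42% of the stretch of the path in which the bonds change. How high is it? The calculation puts the climb at a barrier of 13.9 kcal/mol in electronic energy above the complex of the two partners at B3LYP-D3(BJ)/def2-SVP in the gas phase. Next to that number stands a barrier of 22.7 kcal/mol in electronic energy above the complex of the two partners at ωB97M-V/def2-TZVP//B3LYP-D3(BJ)/def2-SVP in the gas phase. How far have the bond changes come there? Judged by how far the bond changes have come at the transition state, 25% on average (under 40% early, over 60% late), the transition state is early; the per cent of the stretch says where it lies on the way, which is another measure.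

And do the bonds change together or one after the other? Along the path S1-O7 lags behind O7-O6, and along the path O7-H7 lags behind O7-O6. For the atom H7, along the path H7-O2 and O7-H7 change together. Can you put positions on that? O7-O6 is half changed at 43% of the stretch of the path in which the bonds change, and S1-O7 is half changed at 62% of that stretch. As for the form of the path, along the path the bonds change in one stage.

Now turn to H7 and its two bonds, O7-H7 and H7-O2. At 75% of the stretch of the path in which the bonds change the electronic energy at B3LYP-D3(BJ)/def2-SVP in the gas phase is 6.4 kcal/mol above the complex of the two partners, with S1-O7 at 1.80 Å (bond order 0.68), H7-O2 at 1.52 Å (0.25), O7-H7 at 1.08 Å (0.61), O7-O6 at 2.12 Å (0.18).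

The point at 75% of that stretch is not the path's end: its energy stands 71.8 kcal/mol above the minimum at the product end of the path. The calculation gives a reaction energy of -65.4 kcal/mol in electronic energy between the minima at the two ends of the path at B3LYP-D3(BJ)/def2-SVP in the gas phase. Oxidised sulfur needs a larger basis than def2-SVP. With the geometries unchanged, a better level, ωB97M-V/def2-TZVP, gives this step a reaction energy of -79.7 kcal/mol.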